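The forecaster could see the structures and which bonds change, and it could see no number of the calculation. The reaction as drawn is `C[B:9](C)[CH2:7][C:8](C)=[O:2]>>C[B:9](C)[O:2][C:8](C)=[CH2:7]`. On the left, B9 carries two methyl groups and is bonded to C7, a methylene carbon. C7 is joined to the carbonyl carbon C8, which holds a methyl group and is double-bonded to O2. On the right, B9 sits on O2, O2 sits on C8, and C8 is double-bonded to C7. So B9-O2 forms, B9-C7 breaks, C7-C8 rises to a double bond and C8-O2 drops to a single bond. As drawn, from left to right, this step is a 1,3-shift of boron from carbon to oxygen in an alpha-boryl ketone.

The forecaster reasoned that the empty p orbital on boron would accept a lone pair from O2. It expected one smooth movement through a cyclic arrangement of B9, C7, C8 and O2. The forecaster pictured the pi bond of the carbonyl sliding over to C7-C8 as oxygen bonded to boron. It reasoned that no intermediate would form because boron could take up the oxygen before the carbon bond was lost. The tight cyclic geometry should cost some energy, and the growing boron-oxygen interaction should pay much of that back. The forecaster thought that the two methyl groups on boron would temper its electrophilicity and push the barrier up somewhat. The forecaster judged that these effects together would fix the height of the barrier. The forecaster argued that a bridging geometry would force both partial bonds to be substantially made and broken at once. It concluded that the transition state would be central, with boron bridging C7 and O2. The forecaster guessed a length for each of the two partial bonds.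

I read a result like this the way I read a reaction scheme: the height of the step, then the distances, then how far each bond has moved. For the height, energies are given in electronic energy at ωB97M-V/def2-TZVP//B3LYP-D3(BJ)/def2-SVP in the gas phase, unless something else is named, and a barrier is counted from the minimum at the reactant end of the path. For this step the calculation gives a 7.7 kcal/mol barrier in electronic energy above the minimum at the reactant end of the path at ωB97M-V/def2-TZVP//B3LYP-D3(BJ)/def2-SVP in the gas phase. The blind forecast of 14.0 kcal/mol for the barrier in electronic energy above the minimum at the reactant end of the path at ωB97M-V/def2-TZVP//B3LYP-D3(BJ)/def2-SVP in the gas phase came out 6.3 kcal/mol too high. The path then runs on to `C=C(C)OB(C)C`, with a reaction energy in electronic energy between the minima at the two ends of the path at ωB97M-V/def2-TZVP//B3LYP-D3(BJ)/def2-SVP in the gas phase that comes to -17.9 kcal/mol.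

Now the distances around boron. The bond to be broken opens with a B9-C7 distance of 1.60 Å at the reactant end of the path, and the optimised saddle point has a B9-C7 distance of 1.89 Å at the transition state. The forecast of 1.95 Å for B9-C7 came out 0.06 Å too long, which counts as a hit. The new bond to oxygen shows a B9-O2 distance of 1.37 Å at the product end of the path, and the saddle point has a B9-O2 distance of 1.57 Å at the transition state. The forecast of 1.75 Å for B9-O2 came out 0.18 Å too long.

The motion across the saddle point comes as a single imaginary frequency of 395i cm-1. Of the stretching of the two forming and breaking bonds in the imaginary mode, B9-C7 makes up 82%.

Bond orders and charges come next, and the charges are IAO charges and the bond orders are of Wiberg's kind, in the IAO basis, at B3LYP-D3(BJ)/def2-SVP. The saddle point has B9-O2 with a bond order of 0.71 at the transition state and B9-C7 with a bond order of 0.55. In the same structure the backbone of the ketone shows C7-C8 with a bond order of 1.32 and C8-O2 with a bond order of 1.34. The reactant carries 0.37 e on B9 at the reactant end of the path and -0.41 e on O2. The saddle point carries 0.33 e on B9 at the transition state and -0.36 e on O2.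

How far have the bonds come at that point? B9-O2 has made 58% of its change in bond order, and B9-C7 has made 43% of its change in bond order. The two forming and breaking bonds have made 50% of their change in bond order on average. Along the path the bonds change in one stage. The blind forecast that the transition state would be central holds: the transition state is central.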